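How close can somebody come to the transition state of this step with the structures alone?

Let us begin with what the forecaster had in front of it. It could see the structures, the bonds that change, the level and the medium, and it could see no number of the calculation. The step as drawn is `C1C(C)(C)C[N:7](CCCOc2ccc(C(CC)(C)C)cc2)CC1.C[CH2:2][Br:5]>>CCC(C)(C)c1ccc(OCCC[N@+:7]2([CH2:2]C)CCCC(C)(C)C2)cc1.[Br-:5]`. As drawn, the step is a displacement of halide from an alkyl halide by a tertiary amine. Read the drawing with me. N7 is the ring nitrogen, and it carries the propyl chain that runs to the aryl ether oxygen. C2 is the methylene carbon of the bromoethane, and it carries Br5. N7-C2 forms and C2-Br5 breaks, and the product side shows bromide.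

From these structures the forecaster reasoned that N7 was a good nucleophile because it carried three alkyl substituents. It reasoned that the ring and the propyl chain would keep the forming N7-C2 bond somewhat long. The forecaster argued that attraction within the forming ion pair must carry the transition state, so it expected a fairly late structure with C2-Br5 substantially stretched. Bromide would be a good leaving group, and the forecaster thought that C2-Br5 need not stretch to extremes. The forecaster thought the methyl group on C2 would raise the barrier. It expected the good leaving group to keep that barrier in check, and it expected the attraction of the large amine for the bromoethane to lower it as well.

Now for the calculation. Energies are gas-phase electronic energy, counted from the separated molecules, save where noted. OrbMol v2 (a neural network potential) produced the energies and coordinates. The step has a barrier that comes to 26.3 kcal/mol. The blind forecast of 21.0 kcal/mol for the barrier lies 5.3 kcal/mol under the calculated value. The path was traced from one starting conformer.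

Next comes the geometry. The three reacting atoms stand with N7-C2-Br5 at 158° at the saddle. GFN2-xTB gave the Wiberg bond orders and the charges. N7-C2 is the new bond. The calculation reports an N7-C2 bond order of 0.38 at the transition state. Beside it stand N7-C2 at 1.52 Å in the path's last minimum and N7-C2 at 1.98 Å at the saddle. The forecast of 2.08 Å for N7-C2 is 0.10 Å longer than the calculated value.

Then the other bond. C2-Br5 is the bond that breaks. The computed structure has a C2-Br5 bond order of 0.49. Its lengths are C2-Br5 at 1.96 Å at the reactant end and C2-Br5 at 2.58 Å at the saddle. The guess of 2.52 Å for C2-Br5 is 0.06 Å shorter than the calculated value. The potential was built to copy ωB97M-V with def2-TZVPD.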